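The bonds to be made and broken are read from the labelled reaction `Br[C:5]([CH:6]=[CH2:8])=[CH2:1].O=C/[CH:2]=[CH:4]/Cl>>O=C[C@H:2]1[CH2:8][CH:6]=[C:5](Br)[CH2:1][C@@H:4]1Cl`. The step drawn here, read from left to right, is a Diels-Alder reaction.

Two bonds have to be made, C8-C2 and C1-C4, and the drawing marks no bond as cut outright; each remaining change is one of bond order. The partner on the left, `[CH2:8]=[CH:6][C:5](=[CH2:1])Br`, is a diene with the four-carbon chain C1, C5, C6, C8. C5-C1 and C8-C6 are drawn as double bonds, and the single bond C6-C5 links them. Its ends, C1 and C8, are both unsubstituted methylene ends. The bromine stands on the inner carbon C5, and C6 bears one hydrogen. The partner on the right, `O=C/[CH:2]=[CH:4]/Cl`, is an aldehyde with a chlorine on its carbon-carbon double bond. That bond, C2-C4, is drawn trans, with the formyl group on C2 and the chlorine on C4, and each of these two carbons bears one hydrogen. C8-C2 forms between a methylene end and the formyl-bearing carbon; C1-C4 forms between the other methylene end and the chlorine-bearing carbon. In the same step, C8-C6, C5-C1 and C2-C4 each drop to a single bond, and C6-C5 rises to a double bond. At the saddle point the reacting atoms form a ring of six atoms, the shape is endo and the diene is s-cis.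

The product, `O=C[C@H:2]1[CH2:8][CH:6]=[C:5](Br)[CH2:1][C@@H:4]1Cl`, is new in its six-membered carbon ring. There, C5 bears the bromine on the new double bond, C8 and C1 are methylene groups, and C2 and C4 are drawn as stereocentres bearing the formyl group and the chlorine.

Counted from the separated molecules: electronic energies, gas phase, geometries from B3LYP-D3(BJ)/def2-SVP throughout. The barrier of this step: 17.8 kcal/mol at M06-2X/def2-TZVP; 18.4 kcal/mol at ωB97M-V/def2-TZVP; the move, +0.6 kcal/mol. The 3,831 steps of its class computed alike show +0.7 kcal/mol in the median for that change, eight of ten between -0.2 kcal/mol and +1.2 kcal/mol: this step lies inside that span. The barrier at M06-2X/def2-TZVP with the class's median added came within 0.9 kcal/mol of the barrier at ωB97M-V/def2-TZVP in eight of ten or more of these steps: allow for as much on a next step of the class. On this step itself 17.8 kcal/mol with the median added gives 18.5 kcal/mol, 0.1 kcal/mol from the 18.4 kcal/mol at ωB97M-V/def2-TZVP: within that allowance.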